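`Fc1cc(F)cc(/[CH:8]=[CH:2]\[CH2:6][N:5]=[N+:4]=[N-:7])c1`

Take the left-hand structure with me, atom by atom. C8 carries a phenyl ring with two fluorine atoms on it and is double-bonded to C2. C2 is joined to C6, a methylene carbon, and C6 holds the azide group through N5, with N7 as the terminal nitrogen of that group. Here is the step as drawn: `Fc1cc(F)cc(/[CH:8]=[CH:2]\[CH2:6][N:5]=[N+:4]=[N-:7])c1>>Fc1cc(F)cc([C@H:8]([N:7]=[N+:4]=[N-:5])[CH:2]=[CH2:6])c1`. The step drawn here, read from left to right, is a [3,3]-sigmatropic shift of an allylic azide (Winstein rearrangement). What has to change? N7-C8 forms and N5-C6 breaks, while C2-C8 drops to a single bond and C6-C2 rises to a double bond. In the product, C8 holds both the phenyl ring and the azide group, and C6 is the methylene end of a terminal alkene.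

The saddle point and the minima on both sides were optimised at B3LYP-D3(BJ)/def2-SVP, and each other level you meet here is a single point on those geometries. Two questions are open. How high is the barrier at each level? And how large is the reaction energy? Keep one convention in mind: unless something else is named, an energy here is an electronic energy at B3LYP-D3(BJ)/def2-SVP in the gas phase and a barrier is counted from the reactant at its lowest located minimum.

What do you get at the level where the geometry was found? The calculation gives a barrier of 26.9 kcal/mol at B3LYP-D3(BJ)/def2-SVP in the gas phase, in electronic energy, above the reactant at its lowest located minimum. For the step as a whole, there is a reaction energy of 2.6 kcal/mol at B3LYP-D3(BJ)/def2-SVP in the gas phase, in electronic energy, between the reactant and the product, each at its lowest located minimum.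

Now swap the basis set alone. This single point brings a barrier of 23.5 kcal/mol at B3LYP-D3(BJ)/6-31G(d)//B3LYP-D3(BJ)/def2-SVP in the gas phase, in electronic energy, above the reactant at its lowest located minimum. Beside it stands a reaction energy of 2.9 kcal/mol at B3LYP-D3(BJ)/6-31G(d)//B3LYP-D3(BJ)/def2-SVP in the gas phase, in electronic energy, between the reactant and the product, each at its lowest located minimum. Going from B3LYP-D3(BJ)/def2-SVP to B3LYP-D3(BJ)/6-31G(d)//B3LYP-D3(BJ)/def2-SVP, in electronic energy in the gas phase, lowers the barrier, counted from the reactant at its lowest located minimum, by 3.4 kcal/mol.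

What about a second functional? Here you find a barrier of 27.6 kcal/mol at PBE0-D3(BJ)/def2-TZVP//B3LYP-D3(BJ)/def2-SVP in the gas phase, in electronic energy, above the reactant at its lowest located minimum. The step as a whole comes to a reaction energy of 1.9 kcal/mol at PBE0-D3(BJ)/def2-TZVP//B3LYP-D3(BJ)/def2-SVP in the gas phase, in electronic energy, between the reactant and the product, each at its lowest located minimum. Going from B3LYP-D3(BJ)/def2-SVP to PBE0-D3(BJ)/def2-TZVP//B3LYP-D3(BJ)/def2-SVP, in electronic energy in the gas phase, moves the barrier, counted from the reactant at its lowest located minimum, by 0.7 kcal/mol: the two values count as about the same.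

A third functional remains, with two basis sets. Take the Pople basis set: you have a barrier of 30.5 kcal/mol at ωB97X-D/6-311+G(d,p)//B3LYP-D3(BJ)/def2-SVP in the gas phase, in electronic energy, above the reactant at its lowest located minimum. With it goes a reaction energy of 1.2 kcal/mol at ωB97X-D/6-311+G(d,p)//B3LYP-D3(BJ)/def2-SVP in the gas phase, in electronic energy, between the reactant and the product, each at its lowest located minimum. Going from B3LYP-D3(BJ)/def2-SVP to ωB97X-D/6-311+G(d,p)//B3LYP-D3(BJ)/def2-SVP, in electronic energy in the gas phase, raises the barrier, counted from the reactant at its lowest located minimum, by 3.6 kcal/mol.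

And the remaining basis set? There you read a barrier of 30.9 kcal/mol at ωB97X-D/def2-TZVP//B3LYP-D3(BJ)/def2-SVP in the gas phase, in electronic energy, above the reactant at its lowest located minimum. Alongside stands a reaction energy of 1.3 kcal/mol at ωB97X-D/def2-TZVP//B3LYP-D3(BJ)/def2-SVP in the gas phase, in electronic energy, between the reactant and the product, each at its lowest located minimum. Going from B3LYP-D3(BJ)/def2-SVP to ωB97X-D/def2-TZVP//B3LYP-D3(BJ)/def2-SVP, in electronic energy in the gas phase, raises the barrier, counted from the reactant at its lowest located minimum, by 4.0 kcal/mol.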